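`c1c([C@@H](C)/N=C(/Nc2c[c:1](Br)[c:7](c(Br)c2)[NH:6][C:2]([c:3]2ccccc2F)=[O:5])S)ccc(F)c1`

Start with the central benzene ring, which holds the molecule together. C7 on this ring bears the amide nitrogen N6, and a bromine sits on C1 with its partner on the carbon at the other flank of C7. Opposite C7, an amine nitrogen leads from the ring to a carbon bearing a thiol group, and that carbon is joined through an imine nitrogen to a stereocentre with a methyl group and a para-fluorophenyl ring. The amide arm ends in another benzene ring: C2 bonds to C3, and a fluorine sits on a ring carbon beside C3. Here is the drawing: `c1c([C@@H](C)/N=C(/Nc2c[c:1](Br)[c:7](c(Br)c2)[NH:6][C:2]([c:3]2ccccc2F)=[O:5])S)ccc(F)c1`.

Energies and coordinates were produced by OrbMol v2, which is a neural network potential. Look at C2-N6, the bond that moves. C2 holds O5 and the fluorinated ring, while N6 holds H6 and the ring flanked by bromines. What happens here is a rotation around the bond from carbon to nitrogen of an N-aryl amide. C7 and H6 trade places: C7 is on the side of O5 before the turn, H6 after the turn. A turn about C7-N6 comes with the motion, and a turn about C2-C3 comes with the motion.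

The drawing leaves several things open. Where do H6 and C7 go midway? How far does C2-N6 stretch, and does C2-O5 respond? Does N6 stay flat or pucker? How does the ring on N6 sit at each stage? What does the turn cost, and which end of the path lies lower?

Take the shape in order, following the atoms around the moving bond. The torsion angle O5-C2-N6-C7 runs from about 0° through -75° at the saddle point to about -175°. At the saddle point the torsion O5-C2-N6-H6 comes to 58°; it is about -175° before the turn and about 10° after the turn. At the saddle point both groups on N6 lean toward O5, one on each face of the carbonyl plane. C2-N6 stands at 1.44 Å in the transition structure, against 1.36 Å before the turn and 1.37 Å after the turn. C2-O5 is 1.21 Å before the turn, 1.20 Å in the transition state and 1.21 Å after the turn. The total of the bond angles around N6 moves from 360° through about 345° in the transition state to 360°. The twist about C7-N6 (zero when flat) is about 80° before the turn, about 30° at the saddle point and about 60° after the turn.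

The measure is gas-phase electronic energy, from the starting minimum, unless said otherwise. The turn takes a climb of 17.2 kcal/mol in electronic energy to the saddle point, with 17.8 kcal/mol as the free energy of activation at 298 K and one atmosphere (low modes treated after Grimme) beside it. The barrier comes from a single initial conformer. The second minimum sits 2.3 kcal/mol above the first in electronic energy. The profile then gives a barrier of 14.9 kcal/mol in electronic energy for the way back. The free energy of the step at 298 K comes to 2.9 kcal/mol. OrbMol v2 stands in for ωB97M-V in def2-TZVPD. Every bond on the drawing stays in place from start to end, and the whole path is a change of shape alone. Just one of the two ways over the top was followed.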